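`CC(C)C[C:4]#[C:2][CH2:8][N+:1](C)(C)[O-:7]>>CC(C)C[C:4](=[C:2]=[CH2:8])[O:7][N:1](C)C`

`C[N+:1](C)([O-:7])[CH2:8][C:2]#[C:4]C1CCCC1>>C[N:1](C)[O:7][C:4](C1CCCC1)=[C:2]=[CH2:8]`

Read from left to right, both reactions drawn here are of one class: each is a [2,3] shift of propargylamine N-oxides to O-allenyl hydroxylamines.

The reacting core is the same in the isobutyl member and the cyclopentyl member. A nitrogen, N1, with a formal positive charge bears two methyl groups, the oxygen O7 with a formal negative charge, and the methylene carbon C8. C8 is joined to C2, and C2 is triply bonded to C4. In both reactions the bond C4-O7 forms and the bond C8-N1 breaks. C2-C8 rises to a double bond, and the triple bond C4-C2 becomes a double bond. O7 stays bonded to N1 and now bridges N1 and C4, and neither atom carries a formal charge in the product. The one group that differs stands on C4, an atom that gains a bond in the reaction: an isobutyl group in the isobutyl member, a cyclopentyl group in the cyclopentyl member. The isobutyl group is attached through its methylene carbon, and its branch point is the next carbon along. The cyclopentyl group is a saturated five-membered carbon ring. It is attached through one of its ring carbons. Each product is a hydroxylamine with an allenyl group on oxygen: C4, C2 and C8 make up the allene, C8 is its methylene end, and C4 bears O7 and the varied group.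

The kind of energy and the medium stay the same throughout: electronic energy, in the gas phase; the zero of both barriers is the reactant at its lowest located minimum; the energies at both levels rest on the geometries optimised at B3LYP-D3(BJ)/def2-SVP; no lower barrier is named where the two lie within 1.0 kcal/mol.

The barriers at M06-2X/def2-TZVP are 26.6 kcal/mol for the isobutyl member and 25.3 kcal/mol for the cyclopentyl member, a gap of 1.3 kcal/mol with the cyclopentyl member as the lower.

At ωB97M-V/def2-TZVP the calculation gives 23.7 kcal/mol for the isobutyl member and 22.5 kcal/mol for the cyclopentyl member: the cyclopentyl member has the lower barrier, by 1.2 kcal/mol.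

Between M06-2X/def2-TZVP and ωB97M-V/def2-TZVP the two barriers move by -2.9 kcal/mol (the isobutyl member) and -2.8 kcal/mol (the cyclopentyl member); the cyclopentyl member's barrier less the isobutyl member's makes a gap of -1.3 kcal/mol before the change and of -1.2 kcal/mol after, a move of 0.1 kcal/mol.

Among 46 counted pairs that 36 reactions of the class form, a barrier's move has a median size of 1.4 kcal/mol, a gap's move one of 0.2 kcal/mol, and eight of ten gaps move by no more than 0.3 kcal/mol; of the 22 pairs whose gap is called at M06-2X/def2-TZVP, the order at ωB97M-V/def2-TZVP is the same in 18, the reverse in none and too close to call in 4; the class's count takes in this pair too.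

Turning to a further pair of the class, the estimate of the gap at ωB97M-V/def2-TZVP is the gap at M06-2X/def2-TZVP, to within 0.3 kcal/mol in eight cases of ten; a single barrier is another matter: its median move, 1.4 kcal/mol, is at least twice the gap's, 0.2 kcal/mol; these numbers are on the change of level alone, not on how true either level is.

This pair's gap moves by 0.1 kcal/mol, within the allowance of 0.3 kcal/mol; the cyclopentyl member has the lower barrier at M06-2X/def2-TZVP and at ωB97M-V/def2-TZVP alike: the order holds.

How often such an estimate holds was counted on some computed cases of the class; for further cases it may hold less often.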